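`[F:3][C:1][F:6].CC(C)O[C:4]#[C:5]C(F)(F)F`

The drawn structures put few groups on the reacting atoms. The carbon C1 carries the two fluorines F3 and F6 and nothing else. C4 carries an isopropoxy oxygen, C5 carries a trifluoromethyl group, and a triple bond joins C4 and C5. The step as drawn is `[F:3][C:1][F:6].CC(C)O[C:4]#[C:5]C(F)(F)F>>CC(C)O[C:4]1=[C:5](C(F)(F)F)[C@:1]1([F:3])[F:6]`. As drawn, from left to right, this step is an addition of a singlet carbene to an alkyne (a cyclopropene forms). Two bonds form, C1-C4 and C1-C5. In the product a double bond joins C4 and C5. The product holds a three-membered ring.

The forecaster reasoned that the lone pairs of the two fluorines partly filled the empty orbital at C1 and tempered the carbene as an electrophile. That reluctance should raise the barrier. The forecaster argued that the oxygen and the trifluoromethyl group polarised the triple bond in a push-pull pattern that should lower the barrier. The forecaster expected the exchange of a pi bond and a weak carbene for two strong sigma bonds to make the step exothermic. The new ring with its two fluorines was expected to offset that gain to a degree. The alkoxy group should also give up some conjugation on the way to the ring.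

What follows is electronic energy at ωB97M-V/def2-TZVP on geometries from B3LYP-D3(BJ)/def2-SVP in the gas phase, with each barrier counted from the complex of the two partners, wherever nothing else is named. The calculation gives a 13.3 kcal/mol barrier in electronic energy above the complex of the two partners at ωB97M-V/def2-TZVP//B3LYP-D3(BJ)/def2-SVP in the gas phase. The blind forecast of 9.0 kcal/mol for the barrier in electronic energy above the complex of the two partners at ωB97M-V/def2-TZVP//B3LYP-D3(BJ)/def2-SVP in the gas phase turned out 4.3 kcal/mol too low.

The kinds of energy come next, one at a time. Zero-point energy comes in with a 13.6 kcal/mol barrier in electronic energy with zero-point energy above the complex of the two partners at ωB97M-V/def2-TZVP//B3LYP-D3(BJ)/def2-SVP in the gas phase. The thermal terms then bring a 12.5 kcal/mol barrier in enthalpy above the complex of the two partners at ωB97M-V/def2-TZVP//B3LYP-D3(BJ)/def2-SVP in the gas phase. What enters the rate of a step is the height of its saddle point once thermal and entropic terms are included. The harmonic treatment yields a 16.4 kcal/mol barrier in free energy (harmonic, 1 atm) above the complex of the two partners at ωB97M-V/def2-TZVP//B3LYP-D3(BJ)/def2-SVP in the gas phase. A separate treatment of the low vibrational modes yields a 15.2 kcal/mol barrier in free energy (low modes after Grimme, 1 atm) above the complex of the two partners at ωB97M-V/def2-TZVP//B3LYP-D3(BJ)/def2-SVP in the gas phase. The other standard state brings a 16.4 kcal/mol barrier in free energy (harmonic, 1 M) above the complex of the two partners at ωB97M-V/def2-TZVP//B3LYP-D3(BJ)/def2-SVP in the gas phase.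

The geometries can stay while the level changes. Across the levels, on the geometries optimised at B3LYP-D3(BJ)/def2-SVP, the saddle point's and those of the minima on both sides, the barrier in electronic energy above the complex of the two partners in the gas phase comes to 8.1 kcal/mol at B3LYP-D3(BJ)/def2-SVP, 8.4 kcal/mol at B3LYP/6-31G(d), 7.4 kcal/mol at PBE0-D3(BJ)/def2-TZVP, 12.0 kcal/mol at ωB97X-D/def2-SVP and 13.3 kcal/mol at ωB97M-V/def2-TZVP. One shift against the geometry's own level stands out by its piece alone: in electronic energy in the gas phase, the change from B3LYP-D3(BJ)/def2-SVP to ωB97X-D/def2-SVP//B3LYP-D3(BJ)/def2-SVP raises the barrier, counted from the complex of the two partners, by 3.9 kcal/mol.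

The continuum media come last. One model of a first solvent opens the series: at B3LYP-D3(BJ)/def2-SVP, in electronic energy, the SMD (solvation model based on density) continuum model of acetonitrile in place of the gas phase moves the barrier, counted from the complex of the two partners, by 0.6 kcal/mol: the two values count as about the same. The same model of a second solvent closes it: at B3LYP-D3(BJ)/def2-SVP, in electronic energy, the SMD (solvation model based on density) continuum model of toluene in place of the gas phase moves the barrier, counted from the complex of the two partners, by 0.8 kcal/mol: the two values count as about the same.

Beyond the saddle point lies the product. The step closes with a reaction energy that comes to -57.3 kcal/mol in electronic energy between the minima at the two ends of the path at B3LYP-D3(BJ)/def2-SVP in the gas phase. The calculation finds a reaction energy that comes to -53.5 kcal/mol in electronic energy between the minima at the two ends of the path at ωB97M-V/def2-TZVP//B3LYP-D3(BJ)/def2-SVP in the gas phase. The blind forecast of -31.0 kcal/mol for the reaction energy in electronic energy between the minima at the two ends of the path at ωB97M-V/def2-TZVP//B3LYP-D3(BJ)/def2-SVP in the gas phase turned out 22.5 kcal/mol too high.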